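In `[CH3:6][NH:7][C@H:8]([C:1]#[N:4])CO` the carbon C8 carries three groups besides its hydrogen: a hydroxymethyl group, the cyano group made of C1 and N4, and the amine nitrogen N7. N7 in turn bears a methyl group, whose carbon is C6 and one of whose hydrogens is H6. Written with labels, the step is `OC[C@@H:8]([C:1]#[N:4])[NH:7][CH3:6]>>[NH:7]=[CH2:6].OC[CH:8]=[C:1]=[NH:4]`. Two molecules leave it, `[CH2:6]=[NH:7]` and `[NH:4]=[C:1]=[CH:8]CO`. Reading the drawn structures, N4-H6 forms, C6-H6 breaks and N7-C8 breaks. C6-N7 rises to a double bond, C8-C1 rises to a double bond, and the triple bond C1-N4 drops to a double bond. The atoms H6, C6, N7, C8, C1 and N4 make up a ring of six atoms at the transition state. The hydroxymethyl group takes no part in any of these changes.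

From the structures alone, the forecaster reasoned that the six-atom ring would let all changes run through one cyclic transition state in a single stage. The forecaster argued that the lone pair on N7 should loosen the bond from C6 to H6. It reasoned that the bond from N7 to C8 could give way only once the cyano group had begun to take up the hydrogen, so that the hydrogen's departure from C6 would come before the cleavage at C8. The forecaster thought that a nitrile nitrogen should accept a hydrogen poorly and that the cumulated product should lie high in energy. The forecaster concluded that the transition state would therefore be late. On the same reasoning the forecaster expected the barrier to be large.

Following the path needs conventions for its quantities: the level is B3LYP-D3(BJ)/def2-SVP in the gas phase and the energies are given in electronic energy, unless something else is named; a barrier is counted from the minimum at the reactant end of the path. Further, bond orders are Wiberg bond orders in the IAO basis. The place to look on the reactant side is the hydrogen H6 between its two partners, along with the link from N7 to C8: at 26% of the stretch of the path in which the bonds change the electronic energy at B3LYP-D3(BJ)/def2-SVP in the gas phase is 40.0 kcal/mol above the minimum at the reactant end of the path, with N4-H6 at 1.72 Å (bond order 0.09), C6-H6 at 1.10 Å (0.85), N7-C8 at 1.84 Å (0.81). What to look at next is the top of the profile. The calculation gives for it a barrier of 63.2 kcal/mol in electronic energy above the minimum at the reactant end of the path at B3LYP-D3(BJ)/def2-SVP in the gas phase. A single-point energy on the same geometry gives a barrier of 71.6 kcal/mol in electronic energy above the minimum at the reactant end of the path at ωB97M-V/def2-TZVP//B3LYP-D3(BJ)/def2-SVP in the gas phase. On the height: the blind forecast of 52.0 kcal/mol for the barrier in electronic energy above the minimum at the reactant end of the path at B3LYP-D3(BJ)/def2-SVP in the gas phase came out 11.2 kcal/mol too low. As to the place of the saddle point, the transition state comes at 55% of the stretch of the path in which the bonds change. On its character: the blind forecast that the transition state would be late holds: judged by how far the bond changes have come, the transition state is late.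

How do the three bonds that form or break stand relative to each other? The calculation places their midpoints as follows: C6-H6 reaches half of its change at 51% of the stretch of the path in which the bonds change, N7-C8 reaches half of its change at 51% of that stretch, and N4-H6 reaches half of its change at 52% of that stretch. On the sequence: the blind forecast that C6-H6 would change before N7-C8 along the path stays open: the calculation does not settle it. On the number of stages: the forecast that the path would run in one stage holds: the path has a single stage. What remains is the product end, where the two fragments and the new bond from N4 to H6 are the things to inspect: at 98% of the stretch of the path in which the bonds change the electronic energy at B3LYP-D3(BJ)/def2-SVP in the gas phase is 49.0 kcal/mol above the minimum at the reactant end of the path, with N4-H6 at 1.04 Å (bond order 0.83), C6-H6 at 2.08 Å (0.04), N7-C8 at 2.49 Å (0.06).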